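Bonds to make and break in this one, with the drawing in front of me: `C[C:4](=[CH2:2])[CH-:5][N+:7]#[C:6]c1ccc(C(F)(F)F)cc1>>C[C:4]1=[CH:5][N:7]=[C:6](c2ccc(C(F)(F)F)cc2)[CH2:2]1`.

As drawn, from left to right, this step is a 1,5-electrocyclisation of a C-vinyl nitrile ylide.

C6-C2 is the one new bond, and nothing is drawn as breaking: every other drawn change is a change of order between atoms that stay joined. Now the open chain in `[CH2:2]=[C:4](C)[CH-:5][N+:7]#[C:6]c1ccc(C(F)(F)F)cc1`, atom by atom. C2 is a methylene end, double-bonded to C4. C4 carries a methyl group and has a single bond to C5. C5 bears one hydrogen and the formal minus charge, and it is bonded to N7, which bears the formal plus charge. N7 is triple-bonded to C6, and C6 carries a phenyl ring with a trifluoromethyl group in the para position. Read along the chain, the atoms run C2, C4, C5, N7, C6, and the two ends of that chain are the carbons that meet. As C6-C2 forms, C4-C2 drops to a single bond, C5-C4 rises to a double bond and C6-N7 drops from a triple to a double bond. What is new in `C[C:4]1=[CH:5][N:7]=[C:6](c2ccc(C(F)(F)F)cc2)[CH2:2]1` is a five-membered ring with no formal charges, in which C2 is a ring methylene bonded to both C4 and C6.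

Both barriers are electronic energies in the gas phase, counted from the reactant at its lowest located minimum, on geometries from B3LYP-D3(BJ)/def2-SVP. At B3LYP-D3(BJ)/def2-SVP this step's barrier is 12.6 kcal/mol, at B3LYP-D3(BJ)/def2-TZVP 12.2 kcal/mol: a move by -0.4 kcal/mol. That move has a median of -0.7 kcal/mol in its class (73 steps computed alike) and runs from -1.1 kcal/mol to -0.4 kcal/mol in eight of ten: this step lies at the upper edge of that span. The barrier at B3LYP-D3(BJ)/def2-SVP with the class's median added came within 0.4 kcal/mol of the barrier at B3LYP-D3(BJ)/def2-TZVP in eight of ten or more of these steps: allow for as much on a next step of the class. For this step the sum of 12.6 kcal/mol and the median is 11.9 kcal/mol; the barrier at B3LYP-D3(BJ)/def2-TZVP is 12.2 kcal/mol, 0.3 kcal/mol away, within the allowance; without the median the distance is 0.4 kcal/mol. This step belongs to the 73 steps counted.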